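A trimethylsilyl group and an isocyano group sit at opposite ends of a three-carbon chain in the reactant: `C[Si](C)(C)CC[CH2:7][N+:8]#[C-:3]>>C[Si](C)(C)CC[CH2:7][C:3]#[N:8]`. The step drawn here, read from left to right, is a rearrangement of an isocyanide to a nitrile. In `[C-:3]#[N+:8][CH2:7]CC[Si](C)(C)C` the reacting atoms are C7, N8 and C3. C7 is the methylene end of the chain: it carries two hydrogens and one further carbon, and it is bonded to N8. N8 carries a positive formal charge and has two neighbours, C7 and C3. C3 is the terminal atom of the isocyano group; it carries a negative formal charge and is joined to its one neighbour, N8, by a triple bond. Silicon stands two methylene groups away from C7 and bears three methyl groups besides the chain. Neither molecule holds a ring, and the two structures are isomers. One bond breaks and one forms: C7-N8 breaks, and C7-C3 forms. The group that changes its point of attachment is the whole silylpropyl chain, with C7 at its head. C7 keeps its two hydrogens and its chain carbon, and no hydrogen changes place. The triple bond between the carbon and the nitrogen of the group is drawn on both sides. The bonds at silicon and those of the two remaining methylene groups stand unchanged as drawn. In `C[Si](C)(C)CC[CH2:7][C:3]#[N:8]` the new bond joins C7 to C3; C3 now bears C7 and the triple bond to N8, and N8 is the terminal atom, with both atoms formally neutral. On geometries from B3LYP-D3(BJ)/def2-SVP throughout: electronic energies in the gas phase, with barriers from the reactant at its lowest located minimum. From B3LYP/def2-SVP to B3LYP-D3(BJ)/def2-SVP this step's barrier goes from 43.3 kcal/mol to 43.6 kcal/mol: by +0.3 kcal/mol. For that change the class's median is +0.2 kcal/mol over 192 steps computed alike; eight of ten lie between -0.1 kcal/mol and +0.4 kcal/mol; this step lies inside that span. A small median move, +0.2 kcal/mol: on a next step of this class computed alike allow for 0.3 kcal/mol around the barrier at B3LYP/def2-SVP with the median added: so near the sum came to the barrier at B3LYP-D3(BJ)/def2-SVP in eight of ten or more of these steps. Tried on this step: 43.5 kcal/mol expected, 43.6 kcal/mol found at B3LYP-D3(BJ)/def2-SVP: off by 0.1 kcal/mol, inside the allowance.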